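Faced with `COc1cccc(C[S:2]C)c1.C#C[CH2:6][Br:1]>>C#C[CH2:6][S@+:2](C)Cc1cccc(OC)c1.[Br-:1]`, the forecaster reasoned that a soft, polarizable sulfur should attack carbon well. As drawn, from left to right, this step is a bimolecular alkylation of a sulfide by an alkyl halide to a sulfonium salt. Partner A is `COc1cccc(C[S:2]C)c1`, which bears S2, and partner B is `C#C[CH2:6][Br:1]`, which bears Br1 and C6.

A sceptic asks what such a first thought rests on, and what else the structures would have to supply. The methoxy group was thought to sit too remote from S2 to change its nucleophilicity. The forecaster reasoned that the triple bond beside C6 should ease the arrangement at that carbon through overlap with its pi system. It expected the barrier to be lower than for a simple primary alkyl bromide, and it expected bromide to be a good leaving group in this medium.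

What would the saddle point look like? The forecaster expected it to be roughly symmetric in bond orders. The forecaster pictured the two changing bonds with equal lengths. It reasoned that ions in a continuum should lie only somewhat below the reactants in electronic energy, and it judged the transition state central.

Each of those claims needs its own number. Does anything stand between the two sides at all? The path has a single stage.

What has to be known next is the length of each changing bond, and each length needs a yardstick. The sulfonium supplies one, with S2-C6 measuring 1.85 Å at the product end of the path. The optimised structure of the transition state has S2-C6 measuring 2.57 Å at the transition state. The forecast of 2.45 Å for S2-C6 is 0.12 Å shorter than the calculated value and counts as a hit.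

What of the bond to bromine? The starting bromide supplies its own yardstick, with C6-Br1 measuring 2.00 Å at the reactant end of the path. Next comes C6-Br1 measuring 2.58 Å at the transition state. The forecast of 2.45 Å for C6-Br1 is 0.13 Å shorter than the calculated value and counts as a hit. And how are the three reacting atoms arranged? The same structure shows an angle S2-C6-Br1 of 164° at the transition state.

Lengths leave open how far each bond has travelled, so a second measure is needed. Here charges are IAO charges and bond orders are Wiberg bond orders in the IAO basis, at B3LYP-D3(BJ)/ma-def2-SVP (with p functions on hydrogen). The calculation assigns a bond order of 0.33 for S2-C6 at the transition state and a bond order of 0.40 for C6-Br1. Measured as a journey, S2-C6 has covered 35% of the way to its product bond order, while C6-Br1 has covered 57% of the way to its product bond order. On average the two forming and breaking bonds stand at 46% of their change in bond order, and the structure has a synchronicity of 0.76 at the transition state. The blind forecast that the transition state would be central holds: this is a central transition state.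

Which way has the charge moved? S2 is credited with 0.03 e on S2 at the reactant end of the path, then 0.28 e on S2 at the transition state. Br1 carries -0.11 e on Br1 at the reactant end of the path, then -0.62 e on Br1 at the transition state. Counted by partner, partner A has given up 0.34 e of charge at the transition state, and partner B has taken up 0.34 e of charge at the transition state.

That leaves the energies, and their terms must be fixed before any can be read: the level is ωB97M-V/def2-TZVP//B3LYP-D3(BJ)/ma-def2-SVP (with p functions on hydrogen) in a conductor-like polarizable continuum model of acetonitrile and the energies are given in electronic energy, unless something else is named; a barrier is counted from the separated molecules; the geometries were optimised in that medium too. What separates the two sides of the step? The calculation offers a reaction energy of -6.3 kcal/mol in electronic energy between the separate, relaxed molecules of the two sides at ωB97M-V/def2-TZVP//B3LYP-D3(BJ)/ma-def2-SVP (with p functions on hydrogen) in a conductor-like polarizable continuum model of acetonitrile.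

And what does the climb cost each partner? The electronic distortion energy of partner A at B3LYP-D3(BJ)/ma-def2-SVP (with p functions on hydrogen) in a conductor-like polarizable continuum model of acetonitrile, 0.2 kcal/mol, is smaller than that of partner B, 19.0 kcal/mol. Against that stands an electronic interaction energy of -12.0 kcal/mol between the two distorted partners at the transition state at B3LYP-D3(BJ)/ma-def2-SVP (with p functions on hydrogen) in a conductor-like polarizable continuum model of acetonitrile. Do these terms close the account? The 0.2 kcal/mol of electronic energy to distort partner A, the 19.0 kcal/mol of electronic energy to distort partner B and the electronic interaction energy of -12.0 kcal/mol between them add up to the barrier of 7.2 kcal/mol in electronic energy above the separated molecules at B3LYP-D3(BJ)/ma-def2-SVP (with p functions on hydrogen) in a conductor-like polarizable continuum model of acetonitrile.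

How much of the barrier leans on the medium? Going from the gas phase to a conductor-like polarizable continuum model of acetonitrile at B3LYP-D3(BJ)/ma-def2-SVP (with p functions on hydrogen), both on the geometries optimised in a conductor-like polarizable continuum model of acetonitrile, in electronic energy, lowers the barrier, counted from the separated molecules, by 8.1 kcal/mol. And how much leans on the functional? The barrier in electronic energy above the separated molecules in a conductor-like polarizable continuum model of acetonitrile, always with the saddle point and the minima on both sides as optimised at B3LYP-D3(BJ)/ma-def2-SVP (with p functions on hydrogen), comes to 7.2 kcal/mol at B3LYP-D3(BJ)/ma-def2-SVP (with p functions on hydrogen), 7.8 kcal/mol at B3LYP-D3(BJ)/def2-TZVP, 11.5 kcal/mol at PBE0-D3(BJ)/def2-TZVP, 16.7 kcal/mol at ωB97X-D/def2-TZVP and 16.7 kcal/mol at ωB97M-V/def2-TZVP. The blind forecast of 18.0 kcal/mol for the barrier in electronic energy above the separated molecules at ωB97M-V/def2-TZVP//B3LYP-D3(BJ)/ma-def2-SVP (with p functions on hydrogen) in a conductor-like polarizable continuum model of acetonitrile lies 1.3 kcal/mol over the calculated value and counts as a hit.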